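The forecaster had the drawn structures, the list of bonds that change and the kind of calculation to be done, and no number from it. The reactant is `N[C@H:4]([CH:5]=[O:9])[N:7]=[C:8]=O` and the product is `N[c:4]1[cH:5][o:9][c:8](=O)[nH:7]1`. C4 is a tetrahedral carbon that carries an amino group, the hydrogen H4, the aldehyde group with C5 and O9, and the isocyanate nitrogen N7. In the product there is a five-membered ring made of C4, C5, O9, C8 and N7, and the former H4 sits on N7. Between the two drawings C4-H4 breaks, N7-H4 forms and O9-C8 forms. The reacting atoms at the saddle point make a ring of six.

The forecaster reasoned that the ring closure would be the cheap part of the job, because it thought of C8 as a carbon ready to take a nucleophile such as O9. It expected the hydrogen shift to be the costly part. The forecaster pictured a tight three-centre arrangement, in which H4 would sit about equally distant from C4 and N7 and the bond from C4 to H4 would be stretched well beyond its resting length. It thought that the amino group on C4 would give only some help. The forecaster argued that the attack of O9 would make N7 a readier acceptor for H4, so that the two motions should assist one another. Even so, the barrier was expected to stand above what a plain cyclisation would cost. The forecaster judged that the hydrogen should be near the middle of its transfer, and it guessed a central transition state with equal distances from H4 to its two partners.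

Now the geometry. For the bond that breaks, the calculation gives a C4-H4 distance of 1.10 Å in the reactant as the data set optimised it. The saddle point shows lengths of 1.20 Å for C4-H4 and 1.39 Å for N7-H4 and 1.49 Å for O9-C8 at the transition state. For the two new bonds the calculation gives an N7-H4 distance of 1.00 Å in the product as the data set optimised it and an O9-C8 distance of 1.36 Å.

Distances are one gauge, and bond orders are another. In this text charges are IAO charges and bond orders are Wiberg bond orders in the IAO basis, at B3LYP-D3(BJ)/def2-SVP on the data set's geometries. On the bond from carbon to hydrogen: C4-H4 has made 41% of its change in bond order at the transition state. On the two new bonds: N7-H4 has made 31% of its change in bond order, and O9-C8 has made 76% of its change in bond order. Comparing the ring closure with the hydrogen's departure: O9-C8 is further along than C4-H4 at the transition state. Comparing the two new bonds: the bond order of O9-C8 at the transition state, 0.79, is larger than that of N7-H4, 0.28. Over all three: the three forming and breaking bonds have made 50% of their change in bond order on average at the transition state. The charge on the shifting hydrogen is worth a look as well; the calculation gives a charge of 0.16 e on H4 in the reactant as the data set optimised it and a charge of 0.32 e on H4 at the transition state.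

The remaining question is how high the saddle point stands. On the energies, what follows is electronic energy with zero-point energy at ωB97X-D3/def2-TZVP in the gas phase wherever nothing else is named, with each barrier counted from the reactant as the data set optimised it. The data set of Grambow, Pattanaik and Green reports no path followed down from this saddle point; it checked that the motion of the imaginary mode fits the bonds that change; the energies at ωB97X-D3/def2-TZVP are the set's, and the bond orders, the charges and any energy named at B3LYP-D3(BJ)/def2-SVP are ours, on the set's geometries. The data set lists this step in the opposite direction: the side told here as the reactant is the one that it lists as the product, and the barrier told here is counted from the data set's own energies of the saddle point and of that side. The calculation gives a 59.9 kcal/mol barrier in electronic energy with zero-point energy at ωB97X-D3/def2-TZVP in the gas phase (above the reactant as the data set optimised it). Between the two sides it gives a -9.0 kcal/mol reaction energy in electronic energy with zero-point energy at ωB97X-D3/def2-TZVP in the gas phase (between the two sides as the data set optimised them). The way back has a reverse barrier of 68.9 kcal/mol in electronic energy with zero-point energy at ωB97X-D3/def2-TZVP in the gas phase (above the product as the data set optimised it).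

That leaves the verdicts, item by item. On the barrier: the blind forecast of 48.0 kcal/mol for the barrier in electronic energy with zero-point energy at ωB97X-D3/def2-TZVP in the gas phase (above the reactant as the data set optimised it) lies 11.9 kcal/mol under the calculated value. On the look of the saddle point: the blind forecast that the transition state would be central holds: the transition state is central. On the breaking bond: the blind forecast of 1.35 Å for C4-H4 at the transition state is 0.15 Å longer than the calculated value and counts as a hit. On the new bond to nitrogen: the forecast of 1.35 Å for N7-H4 is 0.04 Å shorter than the calculated value and counts as a hit.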